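For the step `C[C:1]#[N+:5][C-:6](c1ccccc1F)[CH:2]=[C:3](C)[CH3:10]>>C/[CH:1]=[N:5]/[C:6](c1ccccc1F)=[CH:2]\[C:3](C)=[CH2:10]`, where does the transition state lie between the two ends, and what does the step cost?

The step drawn here, read from left to right, is a [1,6] shift of hydrogen from a methyl group, cis to the dipole on the far carbon of the vinyl group, to the nitrile carbon of a C-vinyl nitrile ylide, giving a 2-azatriene.

The answer starts from the drawing. On the left, C1 carries a methyl group and is triple-bonded to N5, which bears the positive charge. C6 bears the negative charge, the fluorophenyl ring and the vinyl carbon C2. C2 is double-bonded to C3, and C3 carries a methyl group and the methyl carbon C10, which holds H10. C10 and C1 stand at the two ends of the chain C10, C3, C2, C6, N5, C1, so H10 has to pass from one end of that chain to the other. On the right, the former H10 stands on C1, C1 is double-bonded to N5, and the two formal charges are gone. C6 still bears the ring, and C10 has become a terminal methylene on C3. One bond forms, H10-C1, and one breaks, H10-C10. In the drawing, C10-C3 rises to a double bond, C2-C6 rises to a double bond, and C3-C2 drops to a single bond.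

How long are the two bonds to H10 at the saddle point, how far has each come, and is one further on than the other? Bond orders are Wiberg bond orders in the IAO basis and charges are IAO charges, at B3LYP-D3(BJ)/def2-SVP. The optimised saddle point has 1.43 Å for H10-C1 and 1.31 Å for H10-C10 at the transition state. For scale, the two ends of the path have H10-C10 at 1.11 Å at the reactant end of the path and H10-C1 at 1.11 Å at the product end of the path. In the calculation, the two bonds carry an H10-C1 bond order of 0.39 at the transition state and an H10-C10 bond order of 0.53. H10-C1 has covered 43% of the way to its product bond order, and H10-C10 has covered 44% of the way to its product bond order. At the transition state, H10-C10 and H10-C1 are about equally far along, with a synchronicity of 0.99 at the transition state. The transition state is central, and the path has a single stage.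

How do the bonds of the chain stand at the same point? The saddle point shows a C10-C3 bond order of 1.24 at the transition state, a C2-C6 bond order of 1.26 and a C3-C2 bond order of 1.53. Next to the nitrogen comes an N5-C6 bond order of 1.34.

What charge does the travelling hydrogen carry? The computed values are H10 with a charge of 0.13 e at the reactant end of the path and H10 with a charge of 0.12 e at the transition state. For the carbon it leaves, they are C10 with a charge of -0.39 e at the reactant end of the path and C10 with a charge of -0.36 e at the transition state.

The cost remains. Unless the sentence names something else, read every energy as free energy (low modes after Grimme, 1 atm) at ωB97M-V/def2-TZVP on geometries from B3LYP-D3(BJ)/def2-SVP in the gas phase and every barrier as measured from the reactant at its lowest located minimum. The climb comes out as a 13.9 kcal/mol barrier in free energy (low modes after Grimme, 1 atm) above the reactant at its lowest located minimum at ωB97M-V/def2-TZVP//B3LYP-D3(BJ)/def2-SVP in the gas phase. Does a continuum medium move it? Going from the gas phase to the SMD (solvation model based on density) continuum model of acetonitrile at B3LYP-D3(BJ)/def2-SVP, in electronic energy, moves the barrier, counted from the reactant at its lowest located minimum, by 0.7 kcal/mol: the two values count as about the same. Where does the step end? It closes with a reaction energy that comes to -22.6 kcal/mol in free energy (low modes after Grimme, 1 atm) between the reactant and the product, each at its lowest located minimum at ωB97M-V/def2-TZVP//B3LYP-D3(BJ)/def2-SVP in the gas phase.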